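`Cl[C:2]([CH:3]=[C:8]=[O:6])=[O:9].COC[C:5](C)=[O:7]>>COC[C@:5]1(C)[O:9][C:2](Cl)=[CH:3][C:8](=[O:6])[O:7]1`

`Cl[C:2]([CH:3]=[C:8]=[O:6])=[O:9].C[C:5](C(F)(F)F)=[O:7]>>C[C@:5]1(C(F)(F)F)[O:9][C:2](Cl)=[CH:3][C:8](=[O:6])[O:7]1`

One class holds both reactions shown: taken from left to right as drawn, either one is a [4+2] cycloaddition of an alpha-oxoketene with a carbonyl compound to a 1,3-dioxin-4-one.

One swap separates the two: the group on C5 is methoxymethyl in the methoxymethyl member and trifluoromethyl in the trifluoromethyl member. Left-hand side of each: two molecules. One is the alpha-oxoketene, where C2 carries chlorine and O9, and C3 links C2 to the ketene carbon C8, which carries O6. The other is a ketone with its carbonyl at C5 and O7. Right-hand side of each: one molecule with a six-membered ring. Ring path, for my own reference: C5, O9, C2, C3, C8, O7, back to C5. Two bonds are new on the right, O9-C5 and C8-O7, in both members. No atom pair loses its bond outright. C5-O7, O9-C2 and C3-C8 each drop to a single bond, and C2-C3 rises to a double bond. The swapped group sits directly on C5, an atom that gains a new bond: on the ketone's carbonyl carbon on the left, on the ring carbon bonded to O7 and O9 on the right. Its point of attachment to C5 is the methylene carbon in the methoxymethyl member and the carbon bearing the fluorines in the trifluoromethyl member.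

Either member's reaction energy is a difference between the separate, relaxed molecules of the two sides: right-hand side less left-hand side; the four reaction energies are electronic energies, computed for the gas phase; two reaction energies within 1.0 kcal/mol of each other are too close to call; otherwise the more negative one is named as the lower; structures are not part of the comparison: reactants and products are those optimised at B3LYP-D3(BJ)/def2-SVP for both levels.

The reaction energies at B3LYP/def2-SVP are -12.6 kcal/mol (the methoxymethyl member) and -14.1 kcal/mol (the trifluoromethyl member): the trifluoromethyl member is lower in reaction energy by 1.5 kcal/mol.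

The methoxymethyl member's reaction energy at B3LYP-D3(BJ)/def2-SVP amounts to -20.3 kcal/mol, the trifluoromethyl member's to -20.2 kcal/mol: too close to call, the difference being 0.1 kcal/mol.

The difference, the trifluoromethyl member's reaction energy less the methoxymethyl member's, is itself a reaction energy: that of a formal exchange, the trifluoromethyl member's reaction run forwards and the methoxymethyl member's run backwards.

The methoxymethyl member's reaction energy shifts by -7.7 kcal/mol between B3LYP/def2-SVP and B3LYP-D3(BJ)/def2-SVP; the trifluoromethyl member's shifts by -6.1 kcal/mol; the difference reads -1.5 kcal/mol at B3LYP/def2-SVP and +0.1 kcal/mol at B3LYP-D3(BJ)/def2-SVP and so changes by 1.6 kcal/mol.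

For this class the count runs over 824 pairs, which draw on 468 reactions: a reaction energy shifts by 5.6 kcal/mol in the median, a difference by 0.5 kcal/mol (sizes only); eight in ten differences change by 1.1 kcal/mol at most; for the 568 pairs that can be ranked at B3LYP/def2-SVP, the ranking at B3LYP-D3(BJ)/def2-SVP is the same in 499, reversed in 1 and too close to call in 68; this pair was itself counted.

On a further pair from this class, estimate the difference at B3LYP-D3(BJ)/def2-SVP by the one at B3LYP/def2-SVP; eight times out of ten the two lie within 1.1 kcal/mol; the lower member stays the lower in 499 of 568 pairs that can be ranked; one reaction energy alone shifts by 5.6 kcal/mol in the median, at least double the 0.5 kcal/mol of a difference; agreement between the two settings is counted; the accuracy of either level is a separate matter.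

This pair's own difference changes by 1.6 kcal/mol between the two settings, outside the rule's 1.1 kcal/mol; at B3LYP/def2-SVP the lower reaction energy belongs to the trifluoromethyl member; at B3LYP-D3(BJ)/def2-SVP the call is too close.

How often such an estimate holds was counted on some computed cases of the class; for further cases it may hold less often.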